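Look at the reacting atoms in `C1CC1/[CH:2]=[CH:7]/[CH:5]=[CH2:4].C[C:3]([N+](=O)[O-])=[CH2:8]>>C[C@:3]1([N+](=O)[O-])[C@H:2](C2CC2)[CH:7]=[CH:5][CH2:4][CH2:8]1`. C2 carries a cyclopropyl group, C3 carries a methyl group and a nitro group, and C4 and C8 are methylene ends. As drawn, from left to right, this step is a Diels-Alder reaction. What must change? Two bonds form, C4-C8 and C2-C3. C5-C7 rises to a double bond, while C4-C5, C7-C2 and C8-C3 each drop to a single bond. In the exo transition state the reacting atoms form a ring of six atoms.

What would you expect from the drawing alone? The forecaster reasoned that the nitro group would pull electron density out of the double bond between C3 and C8. It reasoned that the cyclopropyl group would be a mild donor on the diene. The forecaster judged that the bond between the two substituted carbons C2 and C3 would be long and weak. It expected a barrier somewhat above that of nitroalkenes with fewer substituents. The forecaster reasoned that two carbon-carbon pi bonds would turn into two sigma bonds for a large gain. It expected the quaternary carbon and the new ring to take back part of that gain.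

So how high is the barrier? Start with the convention: the level is ωB97M-V/def2-TZVP//B3LYP-D3(BJ)/def2-SVP in the gas phase, the energies are given in electronic energy and a barrier is counted from the separated molecules, unless something else is named. The calculation gives a barrier that comes to 15.5 kcal/mol above the separated molecules, in electronic energy at ωB97M-V/def2-TZVP//B3LYP-D3(BJ)/def2-SVP in the gas phase. On the height of the climb, the blind forecast of 18.0 kcal/mol for the barrier in electronic energy above the separated molecules at ωB97M-V/def2-TZVP//B3LYP-D3(BJ)/def2-SVP in the gas phase proved 2.5 kcal/mol too high.

What happens once vibrations enter? You get a barrier that comes to 17.5 kcal/mol above the separated molecules, in electronic energy with zero-point energy at ωB97M-V/def2-TZVP//B3LYP-D3(BJ)/def2-SVP in the gas phase. After that you read a barrier that comes to 16.7 kcal/mol above the separated molecules, in enthalpy at ωB97M-V/def2-TZVP//B3LYP-D3(BJ)/def2-SVP in the gas phase. The free energy of activation is the free-energy gap between the saddle point and the starting point of the count, the quantity that enters a rate. The first such value is a barrier that comes to 31.0 kcal/mol above the separated molecules, in free energy (harmonic, 1 atm) at ωB97M-V/def2-TZVP//B3LYP-D3(BJ)/def2-SVP in the gas phase. Treat the low modes differently and you find a barrier that comes to 31.5 kcal/mol above the separated molecules, in free energy (low modes after Grimme, 1 atm) at ωB97M-V/def2-TZVP//B3LYP-D3(BJ)/def2-SVP in the gas phase. Change the standard state and you have a barrier that comes to 29.1 kcal/mol above the separated molecules, in free energy (harmonic, 1 M) at ωB97M-V/def2-TZVP//B3LYP-D3(BJ)/def2-SVP in the gas phase. With both changes you land on a barrier that comes to 29.6 kcal/mol above the separated molecules, in free energy (low modes after Grimme, 1 M) at ωB97M-V/def2-TZVP//B3LYP-D3(BJ)/def2-SVP in the gas phase.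

Now the starting point. Until here you have counted from the separated molecules. Count from the complex and you have a barrier that comes to 18.6 kcal/mol above the complex of the two partners, in electronic energy at ωB97M-V/def2-TZVP//B3LYP-D3(BJ)/def2-SVP in the gas phase. On that same zero the calculation also has a barrier that comes to 21.4 kcal/mol above the complex of the two partners, in free energy (low modes after Grimme, 1 M) at ωB97M-V/def2-TZVP//B3LYP-D3(BJ)/def2-SVP in the gas phase. And how far apart do the two zeros lie? Counted from the complex of the two partners the barrier in electronic energy at B3LYP-D3(BJ)/def2-SVP in the gas phase is 5.8 kcal/mol higher than counted from the separated molecules. The depth of the complex is no sharp number here: in a double-zeta basis close partners borrow each other's basis functions, and that lowers both the complex and the transition state by a few kcal/mol against the separated molecules.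

Where does the step lead? The step delivers a -48.0 kcal/mol reaction energy between the separate, relaxed molecules of the two sides, in electronic energy at ωB97M-V/def2-TZVP//B3LYP-D3(BJ)/def2-SVP in the gas phase. The blind forecast of -37.0 kcal/mol for the reaction energy in electronic energy between the separate, relaxed molecules of the two sides at ωB97M-V/def2-TZVP//B3LYP-D3(BJ)/def2-SVP in the gas phase proved 11.0 kcal/mol too high. The path shows a -40.0 kcal/mol reaction energy between the minima at the two ends of the path, in electronic energy at ωB97M-V/def2-TZVP//B3LYP-D3(BJ)/def2-SVP in the gas phase. The geometry method has a -34.7 kcal/mol reaction energy between the minima at the two ends of the path, in electronic energy at B3LYP-D3(BJ)/def2-SVP in the gas phase.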